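`c1c[c:2]([N:7]=[N+:3]=[N-:8])[n:4]cn1`

The azide group sits on C2, and the ring nitrogen N4 is the very next atom around the ring: `c1c[c:2]([N:7]=[N+:3]=[N-:8])[n:4]cn1>>c1c[c:2]2[n:7][n:3][n:8][n:4]2cn1`. The azide chain runs N7, N3, N8, with N7 bonded to C2 and N8 at the free end. A second ring nitrogen sits across one carbon from N4. The one bond drawn as new is N4-N8, and nothing is drawn as broken. The product carries a five-membered ring fused to the six-membered one. The step drawn here, read from left to right, is an azide-tetrazole ring closure.

What would a chemist expect from the drawing alone? The forecaster reasoned that the cost should lie in bending the azide chain and in making N4 give up its lone pair. It reasoned that the second ring nitrogen should make N4 a weaker nucleophile, and that this should push the barrier up somewhat. For the end of the step, the forecaster reasoned that the closed form should gain a new ring and a new sigma bond at the expense of the azide's own bonding. It thought the ring nitrogens should favour the open azide, so the balance should tilt only moderately toward the bicycle. It expected the closed form to lie below the azide.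

How high is the climb? One saddle point can carry several barrier numbers, each correct for its own kind of energy and its own zero. The level is ωB97M-V/def2-TZVP//B3LYP-D3(BJ)/def2-SVP in the gas phase and the energies are given in electronic energy, unless something else is named; a barrier is counted from the reactant at its lowest located minimum. The calculation finds a barrier of 20.6 kcal/mol in electronic energy above the reactant at its lowest located minimum at ωB97M-V/def2-TZVP//B3LYP-D3(BJ)/def2-SVP in the gas phase. The blind forecast of 22.0 kcal/mol for the barrier in electronic energy above the reactant at its lowest located minimum at ωB97M-V/def2-TZVP//B3LYP-D3(BJ)/def2-SVP in the gas phase lies 1.4 kcal/mol over the calculated value and counts as a hit.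

Now the other kinds of energy. Zero-point energy brings a barrier of 20.0 kcal/mol in electronic energy with zero-point energy above the reactant at its lowest located minimum at ωB97M-V/def2-TZVP//B3LYP-D3(BJ)/def2-SVP in the gas phase. Enthalpy comes to a barrier of 19.4 kcal/mol in enthalpy above the reactant at its lowest located minimum at ωB97M-V/def2-TZVP//B3LYP-D3(BJ)/def2-SVP in the gas phase. Free energy enters with a barrier of 20.9 kcal/mol in free energy (harmonic, 1 atm) above the reactant at its lowest located minimum at ωB97M-V/def2-TZVP//B3LYP-D3(BJ)/def2-SVP in the gas phase. A different handling of the soft vibrations gives a barrier of 20.8 kcal/mol in free energy (low modes after Grimme, 1 atm) above the reactant at its lowest located minimum at ωB97M-V/def2-TZVP//B3LYP-D3(BJ)/def2-SVP in the gas phase. The standard state of a free energy for a dissolved species is the fixed concentration at which that species is counted. The switch of standard state shows a barrier of 20.9 kcal/mol in free energy (harmonic, 1 M) above the reactant at its lowest located minimum at ωB97M-V/def2-TZVP//B3LYP-D3(BJ)/def2-SVP in the gas phase. With the Grimme treatment it shows a barrier of 20.8 kcal/mol in free energy (low modes after Grimme, 1 M) above the reactant at its lowest located minimum at ωB97M-V/def2-TZVP//B3LYP-D3(BJ)/def2-SVP in the gas phase.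

Where does the count start? The minimum at the reactant end of the path is a starting point of its own, and from there the calculation has a barrier of 20.6 kcal/mol in electronic energy above the minimum at the reactant end of the path at ωB97M-V/def2-TZVP//B3LYP-D3(BJ)/def2-SVP in the gas phase.

Where does the step lead? The ring closure shows a reaction energy in electronic energy between the minima at the two ends of the path at ωB97M-V/def2-TZVP//B3LYP-D3(BJ)/def2-SVP in the gas phase that comes to -1.1 kcal/mol. The two sides show a reaction energy in electronic energy between the separate, relaxed molecules of the two sides at ωB97M-V/def2-TZVP//B3LYP-D3(BJ)/def2-SVP in the gas phase that comes to -1.1 kcal/mol. The path also shows a reaction energy in electronic energy between the minima at the two ends of the path at B3LYP-D3(BJ)/def2-SVP in the gas phase that comes to 4.0 kcal/mol. The blind forecast of -5.0 kcal/mol for the reaction energy in electronic energy between the separate, relaxed molecules of the two sides at ωB97M-V/def2-TZVP//B3LYP-D3(BJ)/def2-SVP in the gas phase lies 3.9 kcal/mol under the calculated value.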